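What has to be made and what has to be broken in `FC(F)(F)[C:3](/[CH:1]=[CH:9]\[CH:6]=[CH2:2])=[CH2:4]>>FC(F)(F)[C:3]1=[CH:1][CH:9]=[CH:6][CH2:2][CH2:4]1`? One bond is made from nothing: C2-C4, between the two methylene ends of the chain. Nothing is broken outright. The other five changes are changes of order: C3-C4, C9-C1 and C2-C6 drop to single bonds, while C1-C3 and C6-C9 rise to double bonds.

What does the open chain look like? Its six carbons run in the order C4, C3, C1, C9, C6, C2. Double bonds stand at C3-C4, C9-C1 and C2-C6, with the single bonds C1-C3 and C6-C9 between them, so this is a conjugated triene. The middle double bond, C9-C1, is drawn cis, with C3 and C6 on the same side of it.

Where does the substituent stand? The trifluoromethyl group is on C3, an inner carbon of the triene, right beside the methylene end C4. It stays on C3 through the step, and no hydrogen moves: C4 and C2 hold two hydrogens each on both sides of the arrow, C1, C9 and C6 keep one each, and C3 bears none.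

What does the product look like? Joining C4 to C2 closes a ring of six atoms: C2, C4, C3, C1, C9 and C6. Its two double bonds are C1-C3 and C6-C9, linked by the single bond C9-C1, so the ring is a conjugated cyclohexadiene. C4 and C2 are now neighbouring methylene groups of the ring, and the trifluoromethyl group stands on the alkene carbon C3.

All six changes belong to this one step. How high is the barrier between the open chain and the ring?

No structure was relaxed in a solvent: each number there rests on single points at the gas-phase geometries and is set against the gas phase; energies are electronic, at B3LYP-D3(BJ)/def2-SVP, the barrier counted from the minimum at the reactant end of the path; 0.5 kcal/mol or less counts as about the same. In the calculation, the ring closure has a barrier of 19.7 kcal/mol in the gas phase.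

For acetonitrile, the conductor-like model lowers the barrier by 0.7 kcal/mol; SMD lowers it by 1.4 kcal/mol. For toluene, the conductor-like model lowers the barrier by 0.4 kcal/mol; SMD lowers it by 1.0 kcal/mol: the first counts as about the same as in the gas phase. In the conductor-like model the barrier comes out about the same in acetonitrile and in toluene: 0.3 kcal/mol apart.

Charges are IAO charges. The labelled atoms are the six chain carbons C4, C3, C1, C9, C6 and C2, and at them C2-C4 forms, C1-C3 and C6-C9 rise to double bonds, and C3-C4, C9-C1 and C2-C6 drop to single bonds. At the transition state the labelled atoms bear about as much charge, signs aside, as at the reactant end of the path. In every 100 steps computed alike whose labelled atoms bear about as much charge, signs aside, at the transition state, acetonitrile in the conductor-like model lowers the barrier in 51, raises it in 16 and leaves it about the same in 33: this step belongs to the 51 with the lower barrier; in SMD acetonitrile lowers this step's barrier.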